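Begin with what is drawn: `c1c(cccc1)Cn1c2c(c(O)c(c1=O)C(=O)/[CH:3]=[CH:1]/c1c(cccc1)C)cccc2.[cH:4]1[cH:7][cH:9][cH:5]o1>>[CH:7]1=[CH:9][C@@H:5]2O[C@H:4]1[C@H:1]([C@@H:3]2C(c1c(n(Cc2ccccc2)c2c(cccc2)c1O)=O)=O)c1ccccc1C`. As drawn, the step is a Diels-Alder reaction.

What has to be known at the outset? Which atoms meet. On the left, C1 and C3 are the two carbons of the alkene. C1 carries a benzene ring with a methyl group beside the point of attachment, and C3 carries the ketone carbonyl. In the furan, C4 and C5 are the two carbons bonded to the ring oxygen, and C7 and C9 lie between them. C1-C4 and C3-C5 form. In the product the oxygen bridges C4 and C5, C1-C3, C4-C7 and C9-C5 each drop to a single bond, and C7-C9 rises to a double bond.

Can the structures say how high the barrier stands and how long the new bonds are at the transition state? The forecaster was shown the structures, the changing bonds, the method and what was asked, and no number. The forecaster reasoned that the furan would be a poor diene, since reaction would cost it its aromatic stabilisation. It reasoned that the ketone would activate the alkene, and that the enolic hydroxyl group and the quinolone ring would strengthen this activation. The forecaster judged C1 to be the electrophilic end and C4 a natural donor, so it expected C1-C4 to be the shorter of the two forming bonds and C3-C5 clearly the longer. It thought the aryl group on C1 would work partly against this, because its conjugation would be given up and its methyl group would hinder the approach. The forecaster concluded that the electronic bias would outweigh this effect. For the barrier, it reasoned that activation would lower the climb, while the substituent on C1 and the cost to the furan should raise it. It also thought that counting from the associated partners would add the attraction lost between them.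

How large is the barrier, then? The origin of geometries and energies is OrbMol v2, a neural network potential. The potential approximates ωB97M-V with def2-TZVPD. Geometries and energies both include a correction from a small network trained on similar steps at the potential's target DFT level. Counting starts at the complex of the two partners, with gas-phase electronic energy. For this step the computation yields a barrier of 24.2 kcal/mol: the blind guess of 24.0 kcal/mol for the barrier was 0.2 kcal/mol too low. The barrier is counted from a single arrangement and conformer of the partners, and a lower one is not ruled out.

And how do the two sides of the reaction compare? The step shows an energy of reaction of -3.2 kcal/mol between the two end minima.

What do the bonds look like at the transition state? The charges and the Wiberg bond orders stem from GFN2-xTB. For the alkene bond the transition state has a bond order of 1.34 for C1-C3 in the transition state. The furan ring shows a bond order of 1.27 for C4-C7, a bond order of 1.56 for C7-C9 and a bond order of 1.31 for C9-C5.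

Which way has charge gone? The furan has given up electron density at the saddle point, and the substrate has taken up electron density at the saddle point.

What remains to be known is the pair of new bonds. In the product the computed structure has C1-C4 of length 1.56 Å at the path's end and a C3-C5 distance of 1.57 Å at the path's end.

And at the saddle point? There the computation yields a bond order of 0.44 for C1-C4 in the transition structure. The same structure shows C1-C4 at 1.99 Å in the transition state, and the guess of 2.05 Å for C1-C4 was 0.06 Å too long.

That leaves the other contact, where the transition state has a bond order of 0.29 for C3-C5. Its geometry holds a C3-C5 distance of 2.20 Å at the saddle point; the guess of 2.55 Å for C3-C5 was 0.35 Å too long. The carbonyl group on the alkene lies under the diene (endo), and the other approach is not told here.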